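Bonds to track in `C/C(c1ccncc1)=[C:8]1\[CH2:5][C:1](=O)[O:7]1>>CC(c1ccncc1)=[C:8]=[CH2:5].O=[C:1]=[O:7]`: C5-C1, O7-C8, C5-C8, C1-O7. The step drawn here, read from left to right, is a loss of carbon dioxide from a 4-alkylidene beta-lactone to an allene. The reactant is one molecule built on a four-membered lactone ring. Going round it: C8 is bonded to the ring oxygen O7, O7 to the carbonyl carbon C1, C1 to the methylene carbon C5, and C5 back to C8. C1 also bears the exocyclic carbonyl oxygen, and C5 bears two hydrogens. C8 has an exocyclic double bond to an unlabelled carbon, which carries a methyl group and a pyridine ring, attached at the ring position opposite the nitrogen. Now the changes. C5-C1 breaks and O7-C8 breaks; these are opposite edges of the ring. C5-C8 rises to a double bond, which makes C8 the middle carbon of the allene, double-bonded on both sides, with C5 as its terminal methylene. C1-O7 rises to a double bond, and C1 ends up bonded to its two oxygens alone, as the carbon of carbon dioxide. In this class one molecule passes through the saddle point; level, geometries and harmonic frequencies: B3LYP-D3(BJ)/def2-SVP, gas phase; both barriers count from the reactant at its lowest located minimum. No vibration is ever at rest; what all of them keep at absolute zero is the zero-point energy, and its change enters the barrier. This step's barrier goes from 49.7 kcal/mol in electronic energy to 46.6 kcal/mol with zero-point energy: by -3.1 kcal/mol. In the 60 steps counted for this class the median correction is -3.0 kcal/mol, four in five from -3.3 kcal/mol to -2.7 kcal/mol; this step's correction lies inside that range. For a further step of the class: its electronic barrier less 3.0 kcal/mol, margin 0.3 kcal/mol: enough in at least four of five counted steps. Tried on this step: 49.7 kcal/mol with 3.0 kcal/mol taken off comes to 46.7 kcal/mol; the calculation gives 46.6 kcal/mol: 0.1 kcal/mol off, inside the margin.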